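Start with what the drawing shows: `CC[N:9]=[N+:4]=[N-:6].C[C:3]#[C:7]C1OCCO1>>CC[n:9]1[n:4][n:6][c:3](C)[c:7]1C1OCCO1`. The azide `CC[N:9]=[N+:4]=[N-:6]` has its ethyl group on N9, and the alkyne `C[C:3]#[C:7]C1OCCO1` has a methyl group on C3. On C7 stands the 1,3-dioxolan-2-yl group, a five-membered ring attached through the carbon between its two oxygens. The other member replaces this alkyne with `C[C:3]#[C:7]CC(=O)OC`, where C7 carries a methylene that bears the ester group. Two bonds form, N9-C7 and N6-C3, and the one change sits on C7, an atom that gains a bond.

What might that change do to the barrier? The forecaster reasoned that two oxygens on the carbon attached to C7 would pull electron density out of the triple bond more strongly than the remote ester. The forecaster expected this pull to make the triple bond a better partner for the azide. The forecaster thought the ring carbon would bring a small penalty near N9 and its ethyl group. The forecaster also reasoned that the ester carbonyl could hold the azide in a tighter complex, and that this would add to that member's barrier. The forecaster concluded that the 1,3-dioxolan-2-yl member would have the lower barrier, and it guessed the gap as well.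

The setting, unless another is named: electronic energy, ωB97M-V/def2-TZVP//B3LYP-D3(BJ)/def2-SVP, the gas phase, with a barrier measured from the complex of the two partners. The blind forecast that the 1,3-dioxolan-2-yl member would have the lower barrier holds: the barrier in electronic energy above the complex of the two partners at ωB97M-V/def2-TZVP//B3LYP-D3(BJ)/def2-SVP in the gas phase for the 1,3-dioxolan-2-yl member, 22.9 kcal/mol, is lower than that for the (methoxycarbonyl)methyl member, 25.5 kcal/mol. For the size of the gap, the blind forecast of 1.2 kcal/mol for the gap by which the 1,3-dioxolan-2-yl member would lie below the other, both barriers taken in electronic energy above the complex of the two partners at ωB97M-V/def2-TZVP//B3LYP-D3(BJ)/def2-SVP in the gas phase, came out 1.4 kcal/mol too small, which counts as a hit. Between the two members, the barrier in electronic energy above the complex of the two partners at ωB97M-V/def2-TZVP//B3LYP-D3(BJ)/def2-SVP in the gas phase of the 1,3-dioxolan-2-yl member lies 2.6 kcal/mol below that of the (methoxycarbonyl)methyl member.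

For the bonds at the transition state, the bond orders are of Wiberg's kind, in the IAO basis, at B3LYP-D3(BJ)/def2-SVP. Is N9-C7, the bond at the carbon with the varied group, any further along than N6-C3 in the 1,3-dioxolan-2-yl member? At the transition state of the 1,3-dioxolan-2-yl member, N6-C3 and N9-C7 are about equally far along. And in the (methoxycarbonyl)methyl member? At the transition state of the (methoxycarbonyl)methyl member, N6-C3 and N9-C7 are about equally far along.

Where on the path does the saddle point sit? The transition state is early in both members. How do the members compare in the progress of their bonds? In the calculation, the two members are about the same in the mean share of their change in bond order that the two forming bonds have made, the share of its change in bond order that N9-C7 has made, the share of its change in bond order that N6-C3 has made and the synchronicity, all at the transition state.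

Where does the step end? The reaction energy in electronic energy between the minima at the two ends of the path at ωB97M-V/def2-TZVP//B3LYP-D3(BJ)/def2-SVP in the gas phase for the (methoxycarbonyl)methyl member, -69.5 kcal/mol, is higher than that for the 1,3-dioxolan-2-yl member, -70.8 kcal/mol.

One check remains: how far does the difference between the barriers hang on the method? The calculation has a barrier for the 1,3-dioxolan-2-yl member of 19.6 kcal/mol in electronic energy above the complex of the two partners at B3LYP-D3(BJ)/def2-SVP in the gas phase. Beside it stands a barrier for the (methoxycarbonyl)methyl member of 22.1 kcal/mol in electronic energy above the complex of the two partners at B3LYP-D3(BJ)/def2-SVP in the gas phase.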